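I start with the drawing: `F/[CH:5]=[CH:3]/[CH:4]=[CH2:8].N#C[C:6](C#N)=[CH2:7]>>N#C[C:6]1(C#N)[C@H:5](F)[CH:3]=[CH:4][CH2:8][CH2:7]1`. C5 carries the fluorine. C8, at the other end of the four-carbon chain, is a methylene end. C3 and C4 lie between them and carry only hydrogen. On the other molecule, C6 carries both cyano groups. C7 is a methylene end, joined to C6 by a double bond.

The step drawn here, read from left to right, is a Diels-Alder reaction.

I now list the changes. C8-C7 forms. C5-C6 forms. C4-C3 rises to a double bond. C8-C4 drops to a single bond. C3-C5 drops to a single bond. C7-C6 drops to a single bond. The product is a ring of six carbons. In that ring, C5 keeps its fluorine and C6 keeps both cyano groups. C5 and C6 end up as neighbours.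

What should the barrier look like from the structures? A forecaster reasoned from these structures alone. The forecaster judged that the partner with two cyano groups would be an excellent acceptor. It reasoned that the fluorine would deactivate the diene slightly. It reasoned that the diene would still have a reasonably high occupied orbital. The frontier orbital gap should be modest, and the barrier should be low. The forecaster assumed that entropy would play no part in an electronic energy.

And the energy of the whole step? The forecaster argued that turning two pi bonds into two sigma bonds should be strongly exothermic. It judged that the product ring would pay no severe penalty.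

Now I fix the terms: energies are given in electronic energy at ωB97M-V/def2-TZVP//B3LYP-D3(BJ)/def2-SVP in the gas phase and a barrier is counted from the separated molecules, unless something else is named.

I go to the saddle point. The calculation finds a barrier that comes to 13.2 kcal/mol in electronic energy above the separated molecules at ωB97M-V/def2-TZVP//B3LYP-D3(BJ)/def2-SVP in the gas phase. The blind forecast of 13.0 kcal/mol for the barrier in electronic energy above the separated molecules at ωB97M-V/def2-TZVP//B3LYP-D3(BJ)/def2-SVP in the gas phase lies 0.2 kcal/mol under the calculated value and counts as a hit.

Next I hold the structures still and change the level. Level after level on the same structures (the saddle point and the minima on both sides, from B3LYP-D3(BJ)/def2-SVP), the barrier in electronic energy above the separated molecules in the gas phase reads 6.1 kcal/mol at B3LYP-D3(BJ)/def2-SVP, 10.6 kcal/mol at M06-2X/6-311+G(d,p), 8.8 kcal/mol at M06-2X/6-31G(d), 12.0 kcal/mol at M06-2X/def2-TZVP and 13.2 kcal/mol at ωB97M-V/def2-TZVP. I take the shifts one at a time. Set against B3LYP-D3(BJ)/def2-SVP, M06-2X/6-31G(d)//B3LYP-D3(BJ)/def2-SVP raises the barrier, counted from the separated molecules, by 2.7 kcal/mol; both barriers are in electronic energy in the gas phase. Next, set against B3LYP-D3(BJ)/def2-SVP, M06-2X/6-311+G(d,p)//B3LYP-D3(BJ)/def2-SVP raises the barrier, counted from the separated molecules, by 4.5 kcal/mol; both barriers are in electronic energy in the gas phase. Then, set against B3LYP-D3(BJ)/def2-SVP, M06-2X/def2-TZVP//B3LYP-D3(BJ)/def2-SVP raises the barrier, counted from the separated molecules, by 5.9 kcal/mol; both barriers are in electronic energy in the gas phase.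

Where does the step lead? The step delivers a reaction energy that comes to -43.8 kcal/mol in electronic energy between the minima at the two ends of the path at ωB97M-V/def2-TZVP//B3LYP-D3(BJ)/def2-SVP in the gas phase. I note a reaction energy that comes to -39.3 kcal/mol in electronic energy between the minima at the two ends of the path at B3LYP-D3(BJ)/def2-SVP in the gas phase. I add a reaction energy that comes to -46.1 kcal/mol in electronic energy between the separate, relaxed molecules of the two sides at ωB97M-V/def2-TZVP//B3LYP-D3(BJ)/def2-SVP in the gas phase. The blind forecast of -41.0 kcal/mol for the reaction energy in electronic energy between the separate, relaxed molecules of the two sides at ωB97M-V/def2-TZVP//B3LYP-D3(BJ)/def2-SVP in the gas phase lies 5.1 kcal/mol over the calculated value.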